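`C[C:9](=[O:1])/[CH:2]=[CH:4]\[O:3][C:6](=O)c1ccoc1`

What does exchanging the 4-acetylphenyl group on C6 for a 3-furyl group do to the step in which the acyl carbon C6 moves from O3 to O1?

The bond O1-C6 has to form and the bond O3-C6 has to break. For the 3-furyl member the step is drawn as `C[C:9](=[O:1])/[CH:2]=[CH:4]\[O:3][C:6](=O)c1ccoc1>>C/[C:9]([O:1][C:6](=O)c1ccoc1)=[CH:2]/[CH:4]=[O:3]`, and for the 4-acetylphenyl member as `CC(=O)c1ccc([C:6](=O)[O:3]/[CH:4]=[CH:2]\[C:9](C)=[O:1])cc1>>CC(=O)c1ccc([C:6](=O)[O:1]/[C:9](C)=[CH:2]\[CH:4]=[O:3])cc1`. In both reactants O1 is the ketone oxygen on C9, O3 is the oxygen on the alkene carbon C4, and C2 links C9 to C4. In both products C9-C2 and C4-O3 each rise to a double bond, while O1-C9 and C2-C4 each drop to a single bond.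

The group that varies is bonded directly to C6, the atom that gains one bond and loses another in this step. Two members, then, and three questions. Does the barrier change with this group? Does the transition state change with it? Where does each step end?

Energies are given in electronic energy at ωB97M-V/def2-TZVP//B3LYP-D3(BJ)/def2-SVP in the gas phase, unless something else is named, and a barrier is counted from the reactant at its lowest located minimum. In the calculation, going from the 4-acetylphenyl member to the 3-furyl member raises the barrier in electronic energy above the reactant at its lowest located minimum at ωB97M-V/def2-TZVP//B3LYP-D3(BJ)/def2-SVP in the gas phase by 2.4 kcal/mol, from 20.0 kcal/mol to 22.4 kcal/mol.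

Now the transition state of each member. Along the path, the transition state is central in both members. The bond to ask about next is O1-C6, the one that forms at the varied carbon, and then O3-C6, the one that breaks there. Charges are IAO charges and bond orders are Wiberg bond orders in the IAO basis, at B3LYP-D3(BJ)/def2-SVP. How far has O1-C6 come in each member, how far has O3-C6 come, and what charge sits on O1, O3 and C6? Side by side, the two members are about the same in the share of its change in bond order that O1-C6 has made, the share of its change in bond order that O3-C6 has made, the charge on O1, the charge on O3 and the charge on C6, all at the transition state.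

At the end of the step, the reaction energy in electronic energy between the separate, relaxed molecules of the two sides at ωB97M-V/def2-TZVP//B3LYP-D3(BJ)/def2-SVP in the gas phase for the 3-furyl member, 3.4 kcal/mol, is lower than that for the 4-acetylphenyl member, 5.4 kcal/mol.

One last look goes to the barriers at the level of the geometries: the barrier in electronic energy above the reactant at its lowest located minimum at B3LYP-D3(BJ)/def2-SVP in the gas phase for the 3-furyl member, 20.7 kcal/mol, is higher than that for the 4-acetylphenyl member, 18.9 kcal/mol.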